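Take `CC[S:9][O:4][CH2:2][C:6]#[C:1]C#N>>CC[S@@:9](=[O:4])[C:1](C#N)=[C:6]=[CH2:2]` and ask what has to be made and what has to be broken. C1-S9 is the new bond, and C2-O4 is the bond that breaks. Now walk along the chain: S9 carries the ethyl group and is joined to O4, O4 to the methylene carbon C2, C2 to C6, and C6 by a triple bond to C1, which bears the cyano group. In the product, O4-S9 rises to a double bond, C6-C2 rises to a double bond, and C1-C6, a triple bond in the reactant, is drawn as a double bond. The step drawn here, read from left to right, is a [2,3]-sigmatropic rearrangement of a propargylic sulfenate to an allenyl sulfoxide.

Which atoms take part? At the saddle point, C1, C6, C2, O4 and S9 form a ring of five atoms. Where was that saddle point found? It was optimised at B3LYP-D3(BJ)/def2-SVP in the gas phase, along with the minima on both sides, and every other level you meet in this case is a single point on those geometries. So you have three questions. How high is the barrier? How much does that number depend on the level? And what energy separates reactant and product?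

The setting, unless another is named: electronic energy, B3LYP-D3(BJ)/def2-SVP, the gas phase, with a barrier measured from the reactant at its lowest located minimum.

Take the shifts ahead of the barriers themselves. Begin with the level that shares its functional name with the geometry's own: with B3LYP-D3(BJ)/def2-SVP as the reference, B3LYP/6-31G(d)//B3LYP-D3(BJ)/def2-SVP gives a barrier, counted from the reactant at its lowest located minimum, that is 1.4 kcal/mol higher, in electronic energy in the gas phase (this shift includes the effect of dropping the dispersion correction). Two levels remain, each with another functional and another basis set. Take them by name in turn: with B3LYP-D3(BJ)/def2-SVP as the reference, M06-2X/def2-TZVP//B3LYP-D3(BJ)/def2-SVP gives a barrier, counted from the reactant at its lowest located minimum, that is 2.9 kcal/mol higher, in electronic energy in the gas phase. And for the last of them, with B3LYP-D3(BJ)/def2-SVP as the reference, PBE0-D3(BJ)/def2-TZVP//B3LYP-D3(BJ)/def2-SVP gives a barrier, counted from the reactant at its lowest located minimum, that is 4.9 kcal/mol lower, in electronic energy in the gas phase.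

So what are the barriers themselves? The geometry's own level gives the step a barrier of 20.3 kcal/mol at B3LYP-D3(BJ)/def2-SVP in the gas phase, in electronic energy, above the reactant at its lowest located minimum. In the same order, the step has a barrier of 21.7 kcal/mol at B3LYP/6-31G(d)//B3LYP-D3(BJ)/def2-SVP in the gas phase, in electronic energy, above the reactant at its lowest located minimum. Next stands a barrier of 23.2 kcal/mol at M06-2X/def2-TZVP//B3LYP-D3(BJ)/def2-SVP in the gas phase, in electronic energy, above the reactant at its lowest located minimum. Last stands a barrier of 15.4 kcal/mol at PBE0-D3(BJ)/def2-TZVP//B3LYP-D3(BJ)/def2-SVP in the gas phase, in electronic energy, above the reactant at its lowest located minimum.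

Now the two ends of the path, the reactant and the allenyl sulfoxide `C=C=C(C#N)[S@](=O)CC`. The geometry's own level gives a reaction energy of 5.9 kcal/mol at B3LYP-D3(BJ)/def2-SVP in the gas phase, in electronic energy, between the reactant and the product, each at its lowest located minimum. In the same order of levels comes a reaction energy of 6.3 kcal/mol at B3LYP/6-31G(d)//B3LYP-D3(BJ)/def2-SVP in the gas phase, in electronic energy, between the reactant and the product, each at its lowest located minimum. Next stands a reaction energy of -0.9 kcal/mol at M06-2X/def2-TZVP//B3LYP-D3(BJ)/def2-SVP in the gas phase, in electronic energy, between the reactant and the product, each at its lowest located minimum. Last stands a reaction energy of -7.2 kcal/mol at PBE0-D3(BJ)/def2-TZVP//B3LYP-D3(BJ)/def2-SVP in the gas phase, in electronic energy, between the reactant and the product, each at its lowest located minimum.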